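What stands on the reacting atoms before anything happens? The reaction as drawn is `COC/[CH:5]=[CH:3]/[CH:7]=[CH2:4].CCC[CH:2]=[O:9]>>CCC[C@@H:2]1[CH2:4][CH:7]=[CH:3][C@@H:5](COC)[O:9]1`. C5, one end of the diene, carries a methoxymethyl group, and the other end, C4, is a bare methylene. The carbonyl carbon C2 of the aldehyde carries a propyl chain and one hydrogen, and its oxygen O9 carries nothing else. As drawn, from left to right, this step is a hetero-Diels-Alder reaction of a diene with a heterodienophile.

Which bonds have to change? C4-C2 forms and C5-O9 forms. C2-O9 drops to a single bond, C4-C7 and C3-C5 each drop to a single bond, and C7-C3 rises to a double bond. The product is a six-membered ring that holds one oxygen, and the path in question is the exo one.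

What could one say from the structures alone? The forecaster reasoned that an aldehyde with only an alkyl group should be a poor dienophile. It expected the methoxymethyl group on C5 to do little for the diene through its methylene spacer. The forecaster expected a barrier above that of an all-carbon ring closure of unactivated partners. The forecaster reasoned that exchanging the carbonyl double bond and two carbon-carbon double bonds for one carbon-carbon double bond and two new single bonds should release energy. It thought a strong carbonyl pi bond should make the gain smaller than in the all-carbon analogue.

Before any height means something, its terms must be fixed. The level is ωB97M-V/def2-TZVP//B3LYP-D3(BJ)/def2-SVP in the gas phase, the energies are given in electronic energy and a barrier is counted from the separated molecules, unless something else is named. The step has to pass a 23.6 kcal/mol barrier at ωB97M-V/def2-TZVP//B3LYP-D3(BJ)/def2-SVP in the gas phase, in electronic energy, above the separated molecules. The blind forecast of 29.0 kcal/mol for the barrier in electronic energy above the separated molecules at ωB97M-V/def2-TZVP//B3LYP-D3(BJ)/def2-SVP in the gas phase proved 5.4 kcal/mol too high.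

Does that figure depend on where the count starts? The partners also form a complex, and from there the step has to pass a 23.8 kcal/mol barrier at ωB97M-V/def2-TZVP//B3LYP-D3(BJ)/def2-SVP in the gas phase, in electronic energy, above the complex of the two partners. How far apart do the two starting points lie? Counted from the complex of the two partners the barrier in electronic energy at B3LYP-D3(BJ)/def2-SVP in the gas phase is 1.3 kcal/mol higher than counted from the separated molecules. One caution: in a basis of this size each partner borrows the other's basis functions once the two are close, which lowers the complex and the transition state by a few kcal/mol against the separated molecules (basis-set superposition).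

Now hold the geometries still and change only the method behind the energy. With the saddle point and the minima on both sides kept as optimised at B3LYP-D3(BJ)/def2-SVP, the barrier in electronic energy above the separated molecules in the gas phase comes to 18.0 kcal/mol at B3LYP-D3(BJ)/def2-SVP, 25.6 kcal/mol at B3LYP/6-31G(d), 21.5 kcal/mol at ωB97X-D/def2-SVP, 25.1 kcal/mol at ωB97X-D/def2-TZVP and 23.6 kcal/mol at ωB97M-V/def2-TZVP. What does each change amount to, taken alone? Starting from the level of the geometries, from B3LYP-D3(BJ)/def2-SVP to ωB97X-D/def2-SVP//B3LYP-D3(BJ)/def2-SVP the barrier, counted from the separated molecules, rises by 3.5 kcal/mol; both barriers are in electronic energy in the gas phase. Next, from B3LYP-D3(BJ)/def2-SVP to ωB97X-D/def2-TZVP//B3LYP-D3(BJ)/def2-SVP the barrier, counted from the separated molecules, rises by 7.1 kcal/mol; both barriers are in electronic energy in the gas phase. And for the remaining level, from B3LYP-D3(BJ)/def2-SVP to B3LYP/6-31G(d)//B3LYP-D3(BJ)/def2-SVP the barrier, counted from the separated molecules, rises by 7.6 kcal/mol; both barriers are in electronic energy in the gas phase.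

Does a surrounding medium move the barrier at all? Two solvents are on hand, each in two continuum models. The barrier, counted from the separated molecules, rises by 1.3 kcal/mol on the way from the gas phase into a conductor-like polarizable continuum model of toluene, at B3LYP-D3(BJ)/def2-SVP, in electronic energy. In the second model, the barrier, counted from the separated molecules, rises by 1.5 kcal/mol on the way from the gas phase into the SMD (solvation model based on density) continuum model of toluene, at B3LYP-D3(BJ)/def2-SVP, in electronic energy. For the other solvent, the barrier, counted from the separated molecules, rises by 2.4 kcal/mol on the way from the gas phase into a conductor-like polarizable continuum model of acetonitrile, at B3LYP-D3(BJ)/def2-SVP, in electronic energy. Its second model answers too: the barrier, counted from the separated molecules, rises by 2.4 kcal/mol on the way from the gas phase into the SMD (solvation model based on density) continuum model of acetonitrile, at B3LYP-D3(BJ)/def2-SVP, in electronic energy.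

Where does the step lead? The path ends with a reaction energy of -27.4 kcal/mol at ωB97M-V/def2-TZVP//B3LYP-D3(BJ)/def2-SVP in the gas phase, in electronic energy, between the minima at the two ends of the path. The second count gives a reaction energy of -27.6 kcal/mol at ωB97M-V/def2-TZVP//B3LYP-D3(BJ)/def2-SVP in the gas phase, in electronic energy, between the separate, relaxed molecules of the two sides. The level of the geometries gives a reaction energy of -25.7 kcal/mol at B3LYP-D3(BJ)/def2-SVP in the gas phase, in electronic energy, between the minima at the two ends of the path. The blind forecast of -17.0 kcal/mol for the reaction energy in electronic energy between the separate, relaxed molecules of the two sides at ωB97M-V/def2-TZVP//B3LYP-D3(BJ)/def2-SVP in the gas phase proved 10.6 kcal/mol too high.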